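`C/[CH:8]=[CH:1]/[CH:5]=[CH2:3].O=C[C:7](Br)=[CH2:2]`

Two bonds have to be made: C3-C2 forms and C8-C7 forms. Nothing has to be broken outright. C3-C5 drops to a single bond, C1-C8 drops to a single bond, C2-C7 drops to a single bond, and C5-C1 rises to a double bond.

Who brings which atoms? The diene `[CH2:3]=[CH:5]/[CH:1]=[CH:8]/C` carries C8, C1, C5 and C3 in a row, with a methyl group on C8 and a methylene end at C3. The other reactant, `[CH2:2]=[C:7](Br)C=O`, carries C2 as its methylene end and C7, which bears both the bromine and the aldehyde group. With labels the whole step is `C/[CH:8]=[CH:1]/[CH:5]=[CH2:3].O=C[C:7](Br)=[CH2:2]>>C[C@H:8]1[CH:1]=[CH:5][CH2:3][CH2:2][C@@:7]1(Br)C=O`.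

What comes out of it? The product `C[C@H:8]1[CH:1]=[CH:5][CH2:3][CH2:2][C@@:7]1(Br)C=O` is a six-membered carbon ring in which C8, with its methyl group, stands next to C7, with its bromine and aldehyde group.

What does the saddle point look like? At the saddle point the reacting atoms form a ring of six atoms; the diene is s-cis and the approach is endo. This structure and the minima on both sides were optimised at B3LYP-D3(BJ)/def2-SVP in the gas phase; every other level named below is a single point on those geometries.

How is energy counted here? For all that comes next, energies are given in electronic energy at B3LYP-D3(BJ)/def2-SVP in the gas phase, unless something else is named, and a barrier is counted from the separated molecules.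

What does leaving the geometry's own level do to the height of the saddle point? The same functional without its added term is taken as the opening case: set against B3LYP-D3(BJ)/def2-SVP, B3LYP/def2-SVP//B3LYP-D3(BJ)/def2-SVP raises the barrier, counted from the separated molecules, by 10.8 kcal/mol, both in electronic energy in the gas phase.

What of the second functional with the same basis set? The answer of the calculation is that, set against B3LYP-D3(BJ)/def2-SVP, PBE0-D3(BJ)/def2-SVP//B3LYP-D3(BJ)/def2-SVP lowers the barrier, counted from the separated molecules, by 1.7 kcal/mol, both in electronic energy in the gas phase.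

And the same functional with the other basis set? Here, set against B3LYP-D3(BJ)/def2-SVP, PBE0-D3(BJ)/def2-TZVP//B3LYP-D3(BJ)/def2-SVP raises the barrier, counted from the separated molecules, by 1.5 kcal/mol, both in electronic energy in the gas phase.

What of the third functional, which comes with that other basis set only? For it, set against B3LYP-D3(BJ)/def2-SVP, ωB97X-D/def2-TZVP//B3LYP-D3(BJ)/def2-SVP raises the barrier, counted from the separated molecules, by 7.8 kcal/mol, both in electronic energy in the gas phase.

How high, then, is the barrier at each of these levels? Computed throughout, on the geometries optimised at B3LYP-D3(BJ)/def2-SVP, the saddle point's and those of the minima on both sides, the barrier in electronic energy above the separated molecules in the gas phase comes to 5.9 kcal/mol at B3LYP-D3(BJ)/def2-SVP, 16.7 kcal/mol at B3LYP/def2-SVP, 4.2 kcal/mol at PBE0-D3(BJ)/def2-SVP, 7.4 kcal/mol at PBE0-D3(BJ)/def2-TZVP and 13.7 kcal/mol at ωB97X-D/def2-TZVP.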